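Which bonds have to be made and broken in `C[C:7]#[N+:6][CH-:2]/[C:5](C(F)(F)F)=[N:1]/C>>C[c:7]1[n:6][cH:2][c:5](C(F)(F)F)[n:1]1C`?

As drawn, from left to right, this step is a ring closure of a C-imidoyl nitrile ylide to an imidazole.

One bond forms, C7-N1, and none breaks. In the reactant, C7 carries a methyl group and is triple-bonded to N6, which bears the formal positive charge. N6 is also bonded to C2, a carbon with one hydrogen and the formal negative charge. C2 is singly bonded to C5, which carries the trifluoromethyl group and is double-bonded to N1, and N1 carries the other methyl group. The new bond joins the two ends of this open chain, the nitrile carbon C7 and the imine nitrogen N1, and gives a ring of five atoms, with N6, C2 and C5 between them. Drawn with localised bonds, the product shows three further changes: C2-C5 rises to a double bond, C5-N1 drops to a single bond, and C7-N6 is double where the reactant has it triple. Both formal charges are gone in the product, and N1 now has three carbon neighbours: C7, C5 and its methyl carbon.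

Every structure stays as optimised in the gas phase; a solvent model changes the energy alone; barriers are heights above the reactant at its lowest located minimum; the level is B3LYP-D3(BJ)/def2-SVP throughout, and the kind of energy is electronic. From the gas phase to a conductor-like polarizable continuum model of acetonitrile this step's barrier goes from 1.5 kcal/mol to 2.3 kcal/mol; the shift with the change of medium is +0.8 kcal/mol. Among the steps counted for the class, 64 in all, the median of the shifts is +0.9 kcal/mol, and +0.4 kcal/mol to +1.3 kcal/mol is the span of eight in ten; this step belongs to those counted and lies within that span. As for a further step of this class, its barrier in the gas phase plus 0.9 kcal/mol stands for the one in the conductor-like model of acetonitrile, the margin being 0.5 kcal/mol (so far does the span reach from its median); what the margin covers is the shift's spread among the counted steps, not a model's error; at 0.5 kcal/mol the margin is over half of the median's 0.9 kcal/mol: the rule says which way the barrier shifts rather than how far. This step's barrier by the rule is 1.5 kcal/mol plus 0.9 kcal/mol, which is 2.4 kcal/mol; the calculation in the conductor-like model of acetonitrile gives 2.3 kcal/mol, a distance of 0.1 kcal/mol, inside the margin; with nothing added the gap would be 0.8 kcal/mol.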